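Which way round does the ylide add to the vinyl carbonate, and what do the two barriers come to?

That is a good question to take slowly, and we begin with what is drawn: `CC[C:8]#[N+:9][CH2-:1]` and `COC(=O)O[CH:2]=[CH2:5]`. In the ylide, C1 is a bare methylene end that bears the formal negative charge. It is bonded to N9, which bears the formal positive charge, and N9 is bonded to C8, which carries the ethyl group. In the carbonate, C2 carries the oxygen of the methyl carbonate group, and C5 is a bare methylene end joined to C2 by the double bond.

Now the fork. Each end of the ylide can meet either end of the double bond, and the two ways of doing it have names. On the substituted carbon at substituted carbon path, C8-C2 and C1-C5 form: `CC[C:8]#[N+:9][CH2-:1].COC(=O)O[CH:2]=[CH2:5]>>CC[C:8]1=[N:9][CH2:1][CH2:5][C@@H:2]1OC(=O)OC`. On the substituted carbon at unsubstituted carbon path, C8-C5 and C1-C2 form: `CC[C:8]#[N+:9][CH2-:1].COC(=O)O[CH:2]=[CH2:5]>>CC[C:8]1=[N:9][CH2:1][C@@H:2](OC(=O)OC)[CH2:5]1`. Two bonds form on each path, C2-C5 drops to a single bond, and C8-N9 drops from a triple to a double bond. Each product holds a five-membered ring.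

What might one guess from the structures alone? The forecaster reasoned that C1 would be the nucleophilic end of the ylide and that C8 would accept electron density, but it probably mistook the nucleophilic end, which in a simple nitrile ylide is usually the nitrile carbon, here C8. It reasoned that the carbonate oxygen on C2 would push density onto C5. From its premises, the forecaster argued that the filled orbital of the alkene and the empty orbital of the ylide would carry the weight, pairing C8 with C5 and C1 with C2. The forecaster thought that C8 on C2 would put two substituents on adjacent ring atoms, while C8 on C5 would keep them apart. The forecaster expected that the substituted carbon at unsubstituted carbon path would have the lower barrier. It guessed a figure for the gap between the two barriers as well.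

Unless something else is named, barriers are counted from the separated molecules and given in electronic energy, in the gas phase, at ωB97M-V/def2-TZVP//B3LYP-D3(BJ)/def2-SVP. The blind forecast that the substituted carbon at unsubstituted carbon path would have the lower barrier does not hold: the barrier in electronic energy above the separated molecules at ωB97M-V/def2-TZVP//B3LYP-D3(BJ)/def2-SVP in the gas phase on the substituted carbon at unsubstituted carbon path, 5.7 kcal/mol, is higher than that on the substituted carbon at substituted carbon path, 4.6 kcal/mol. On the size of the gap, the blind forecast of 3.0 kcal/mol for the gap by which the substituted carbon at unsubstituted carbon path would lie below the other, both barriers taken in electronic energy above the separated molecules at ωB97M-V/def2-TZVP//B3LYP-D3(BJ)/def2-SVP in the gas phase, came out 4.1 kcal/mol too large.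

Let us now walk along each path to its transition state. By bond order is meant the Wiberg bond order in the IAO basis, by charge the IAO charge, at B3LYP-D3(BJ)/def2-SVP. The calculation has C8-C2 at 2.40 Å and C1-C5 at 2.48 Å at the transition state of the substituted carbon at substituted carbon path. The other path has C8-C5 at 2.40 Å and C1-C2 at 2.50 Å at the transition state of the substituted carbon at unsubstituted carbon path. The transition state is early in both paths. How far has each new bond come? At the transition state of the substituted carbon at substituted carbon path, C1-C5 and C8-C2 are about equally far along. At the transition state of the substituted carbon at unsubstituted carbon path, C8-C5 and C1-C2 are about equally far along.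

With both saddle points in view, we can set the two barriers side by side. The barrier in electronic energy above the separated molecules at ωB97M-V/def2-TZVP//B3LYP-D3(BJ)/def2-SVP in the gas phase of the substituted carbon at substituted carbon path lies 1.1 kcal/mol below that of the substituted carbon at unsubstituted carbon path. The substituted carbon at substituted carbon path is favoured over the substituted carbon at unsubstituted carbon path, of the paths computed.

What sets the two transition states apart? Look at the atoms of the former double bond. The optimised structure has 0.03 e on C2 at the transition state of the substituted carbon at substituted carbon path and -0.35 e on C5. Across the fork stand -0.33 e on C5 at the transition state of the substituted carbon at unsubstituted carbon path and 0.00 e on C2. For the two ends of the ylide, the two paths are about the same in the charge on C8 and the charge on C1, all at the transition state.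

Now go on to the two products. Here, the reaction energy in electronic energy between the separate, relaxed molecules of the two sides at ωB97M-V/def2-TZVP//B3LYP-D3(BJ)/def2-SVP in the gas phase on the substituted carbon at substituted carbon path, -78.6 kcal/mol, is higher than that on the substituted carbon at unsubstituted carbon path, -80.5 kcal/mol.

One last look at the pair of barriers: the barrier in electronic energy above the separated molecules at B3LYP-D3(BJ)/def2-SVP in the gas phase on the substituted carbon at substituted carbon path, 1.5 kcal/mol, is lower than that on the substituted carbon at unsubstituted carbon path, 2.9 kcal/mol.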